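The first thought on seeing `CC(=O)OCc1cc(C)[n:1][c:9]([N:7]=[N+:4]=[N-:3])c1>>CC(=O)OCc1cc(C)[n:1]2[c:9](c1)[n:7][n:4][n:3]2` is of neighbours: N1 of the pyridine ring is bonded to C9, and C9 carries the azide through N7. The far end of that azide is N3, and N1 has a lone pair. Two more groups ride on the ring: a methyl group on the carbon next to N1, and an acetoxymethyl arm on the carbon opposite N1.

The step drawn here, read from left to right, is an azide-tetrazole ring closure.

One new bond is drawn, N1-N3. The product carries a five-membered ring of four nitrogens and one carbon, fused to the six-membered ring.

The forecaster reasoned that the lone pair on N1 would attack N3. The forecaster argued that the pyridine nitrogen would be a weak nucleophile. It thought the methyl group would help that nitrogen a little. The forecaster judged the acetoxymethyl arm too remote to matter much. It expected the azide to rest turned away from N1 in the lowest reactant minimum. It reasoned that the swing toward N1 would add a cost to the barrier. It expected the pyridine ring to be partly disturbed at the transition state, before the new ring could repay that. The forecaster concluded with one figure for the barrier.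

The forecaster pictured N1-N3 at the transition state as drawn in from the reactive conformer. It expected the bond to be still some way from its final length. It reasoned that azide and tetrazole would lie close in energy. It concluded that the transition state would sit midway along the bond formation, a central saddle point.

Now the calculation. Energies are given in electronic energy at ωB97M-V/def2-TZVP//B3LYP-D3(BJ)/def2-SVP in the gas phase and a barrier is counted from the reactant at its lowest located minimum, unless something else is named. The path has a single stage.

How high is that one climb? In the calculation, on the geometries optimised at B3LYP-D3(BJ)/def2-SVP, the saddle point's and those of the minima on both sides, the barrier in electronic energy above the reactant at its lowest located minimum in the gas phase comes to 19.4 kcal/mol at B3LYP-D3(BJ)/def2-SVP, 22.8 kcal/mol at M06-2X/def2-TZVP, 19.8 kcal/mol at PBE0-D3(BJ)/def2-SVP, 21.0 kcal/mol at ωB97X-D/def2-TZVP and 19.3 kcal/mol at ωB97M-V/def2-TZVP. The blind forecast of 24.0 kcal/mol for the barrier in electronic energy above the reactant at its lowest located minimum at ωB97M-V/def2-TZVP//B3LYP-D3(BJ)/def2-SVP in the gas phase was 4.7 kcal/mol too high.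

What does a continuum medium do to the climb? At B3LYP-D3(BJ)/def2-SVP, in electronic energy, the SMD (solvation model based on density) continuum model of acetonitrile in place of the gas phase lowers the barrier, counted from the reactant at its lowest located minimum, by 2.0 kcal/mol. For the other solvent, at B3LYP-D3(BJ)/def2-SVP, in electronic energy, a conductor-like polarizable continuum model of toluene in place of the gas phase moves the barrier, counted from the reactant at its lowest located minimum, by 0.6 kcal/mol: the two values count as about the same. Over the whole step, the computed balance is a -6.5 kcal/mol reaction energy between the reactant and the product, each at its lowest located minimum, in electronic energy at ωB97M-V/def2-TZVP//B3LYP-D3(BJ)/def2-SVP in the gas phase. At this level the step is more downhill than the forecaster's guess that azide and tetrazole would lie close in energy suggested.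

Back to the atoms that join. Charges are IAO charges and bond orders are Wiberg bond orders in the IAO basis, at B3LYP-D3(BJ)/def2-SVP. The finished ring has N1-N3 measuring 1.35 Å at the product end of the path. The computed saddle point has N1-N3 measuring 2.01 Å at the transition state. The forecast of 2.05 Å for N1-N3 was 0.04 Å too long, which counts as a hit.

Staying with that structure, the optimised geometry carries a bond order of 0.43 for N1-N3, beside a bond order of 1.17 for C9-N7 and a bond order of 2.10 for N4-N3. At one end of the new bond the calculation has -0.33 e on N1 at the reactant end of the path and -0.20 e on N1 at the transition state. At the other end come -0.14 e on N3 at the reactant end of the path and -0.08 e on N3 at the transition state. Counted along the path, N1-N3 stands at 35% of its change in bond order.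

As for where the saddle point stands on the path, the blind forecast that the transition state would be central does not hold: the saddle point is early.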